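Six reacting atoms form the ring at the saddle point of `Cl[C:4]1=[CH:7]C[CH:3]=[CH:6]1.FC(F)[CH:9]=[O:2]>>FC(F)[C@@H:9]1[C@H:7]2C[C@H:3]([CH:6]=[C:4]2Cl)[O:2]1`: C7, C4, C6, C3, O2 and C9. The step drawn here, read from left to right, is a hetero-Diels-Alder reaction of a diene with a heterodienophile. In the five-membered ring of `Cl[C:4]1=[CH:7]C[CH:3]=[CH:6]1`, C4 carries the chlorine, C7 and C3 are the two ends of the diene unit, and a methylene group links those two ends. In `[O:2]=[CH:9]C(F)F`, C9 carries the difluoromethyl group and is doubly bonded to O2. Reading the two sides against each other, C7-C9 forms and C3-O2 forms. C7-C4 drops to a single bond, C6-C3 drops to a single bond, C9-O2 drops to a single bond, and C4-C6 rises to a double bond. The saddle point is endo, with the difluoromethyl group as the reference group. It and the minima on both sides were optimised at B3LYP-D3(BJ)/def2-SVP in the gas phase; every other level is a single point on those structures. How high is the barrier at the level of the optimisation? What does each single point give for this saddle point, and how far does each value lie from the first?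

What follows is electronic energy at B3LYP-D3(BJ)/def2-SVP in the gas phase, with each barrier counted from the separated molecules, wherever nothing else is named. The optimised saddle point carries a 7.8 kcal/mol barrier at B3LYP-D3(BJ)/def2-SVP in the gas phase, in electronic energy, above the separated molecules. A single point with another basis set yields a 7.6 kcal/mol barrier at B3LYP-D3(BJ)/6-31G(d)//B3LYP-D3(BJ)/def2-SVP in the gas phase, in electronic energy, above the separated molecules. With another functional on the original basis set, the calculation arrives at a 5.0 kcal/mol barrier at PBE0-D3(BJ)/def2-SVP//B3LYP-D3(BJ)/def2-SVP in the gas phase, in electronic energy, above the separated molecules. Two levels differ from the geometry's own in both functional and basis set. One of them returns an 11.5 kcal/mol barrier at M06-2X/6-311+G(d,p)//B3LYP-D3(BJ)/def2-SVP in the gas phase, in electronic energy, above the separated molecules. The other returns a 12.6 kcal/mol barrier at ωB97M-V/def2-TZVP//B3LYP-D3(BJ)/def2-SVP in the gas phase, in electronic energy, above the separated molecules.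

Now the product side of the step. The geometry's own level gives a reaction energy of -18.1 kcal/mol at B3LYP-D3(BJ)/def2-SVP in the gas phase, in electronic energy, between the separate, relaxed molecules of the two sides. In the order used for the barriers, the single points yield a reaction energy of -18.3 kcal/mol at B3LYP-D3(BJ)/6-31G(d)//B3LYP-D3(BJ)/def2-SVP in the gas phase, in electronic energy, between the separate, relaxed molecules of the two sides and a reaction energy of -26.6 kcal/mol at PBE0-D3(BJ)/def2-SVP//B3LYP-D3(BJ)/def2-SVP in the gas phase, in electronic energy, between the separate, relaxed molecules of the two sides. The remaining two levels give a reaction energy of -20.1 kcal/mol at M06-2X/6-311+G(d,p)//B3LYP-D3(BJ)/def2-SVP in the gas phase, in electronic energy, between the separate, relaxed molecules of the two sides and a reaction energy of -19.1 kcal/mol at ωB97M-V/def2-TZVP//B3LYP-D3(BJ)/def2-SVP in the gas phase, in electronic energy, between the separate, relaxed molecules of the two sides.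

How far does each barrier lie from the value at the geometry's own level? Take the change of basis set first: with B3LYP-D3(BJ)/def2-SVP as the reference, B3LYP-D3(BJ)/6-31G(d)//B3LYP-D3(BJ)/def2-SVP moves the barrier, counted from the separated molecules, by no more than 0.2 kcal/mol, in electronic energy in the gas phase: the two values count as about the same. Next comes the change of functional: with B3LYP-D3(BJ)/def2-SVP as the reference, PBE0-D3(BJ)/def2-SVP//B3LYP-D3(BJ)/def2-SVP gives a barrier, counted from the separated molecules, that is 2.8 kcal/mol lower, in electronic energy in the gas phase. Then there are the two levels that differ in both respects: with B3LYP-D3(BJ)/def2-SVP as the reference, M06-2X/6-311+G(d,p)//B3LYP-D3(BJ)/def2-SVP gives a barrier, counted from the separated molecules, that is 3.7 kcal/mol higher, in electronic energy in the gas phase. In the final case, with B3LYP-D3(BJ)/def2-SVP as the reference, ωB97M-V/def2-TZVP//B3LYP-D3(BJ)/def2-SVP gives a barrier, counted from the separated molecules, that is 4.8 kcal/mol higher, in electronic energy in the gas phase.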